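In the reaction `C[C:3](=[CH2:5])[C:7](F)=[CH2:6].C[CH:8]=[O:1]>>C[C:3]1=[C:7](F)[CH2:6][C@H:8](C)[O:1][CH2:5]1`, C7 of the diene `[CH2:5]=[C:3](C)[C:7](=[CH2:6])F` bears a fluorine and C3 a methyl group, while C5 and C6 are its methylene ends; in the aldehyde `C[CH:8]=[O:1]`, the carbonyl carbon C8 bears a methyl group and one hydrogen. As drawn, from left to right, this step is a hetero-Diels-Alder reaction of a diene with a heterodienophile. C6-C8 forms between the methylene end beside the fluorine-bearing carbon and the carbonyl carbon. C5-O1 forms between the methylene end beside the methyl-bearing carbon and the carbonyl oxygen. C8-O1, C6-C7 and C3-C5 each drop to a single bond, and C7-C3 rises to a double bond. The product `C[C:3]1=[C:7](F)[CH2:6][C@H:8](C)[O:1][CH2:5]1` is a six-membered ring containing O1, and C8 is now a stereocentre, with the configuration as drawn. One level throughout, B3LYP-D3(BJ)/def2-SVP, gas phase, geometries and harmonic frequencies included; in this class two molecules meet at the saddle point; each barrier is taken from the separated molecules. Vibrations keep half a quantum each even at absolute zero: the zero-point energy; its change on the way to the saddle point goes into the barrier. This step has an electronic barrier of 20.3 kcal/mol; with zero-point energy it stands at 22.3 kcal/mol: a correction of +2.0 kcal/mol. 630 steps of the class are counted: their median correction is +2.0 kcal/mol, and four of five run from +1.4 kcal/mol to +2.5 kcal/mol; this step's correction lies inside that range. An estimate for a further step of the class: its electronic barrier and 2.0 kcal/mol on top, give or take 0.6 kcal/mol; at least four counted steps in five bear that out. On this step the rule predicts 22.3 kcal/mol, the calculation finds 22.3 kcal/mol, 0.0 kcal/mol away, inside the margin.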